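Frontier orbitals open the analysis, and partner A is `CCOC(=O)/[C:6](C)=[S+:2]/[O-:5]`, which bears S2, O5 and C6, and partner B is `[CH:8]#[C:7]C(C)=O`, which bears C7 and C8. Partner A brings the HOMO of partner A at -7.1 eV at B3LYP-D3(BJ)/def2-SVP and the LUMO of partner A at -2.9 eV at B3LYP-D3(BJ)/def2-SVP. Partner B brings the HOMO of partner B at -7.4 eV at B3LYP-D3(BJ)/def2-SVP and the LUMO of partner B at -1.8 eV at B3LYP-D3(BJ)/def2-SVP. Which filled orbital lies closer to which empty one? In the calculation, the gap from the HOMO of partner B to the LUMO of partner A at B3LYP-D3(BJ)/def2-SVP, 4.5 eV, is smaller than the gap from the HOMO of partner A to the LUMO of partner B at B3LYP-D3(BJ)/def2-SVP, 5.3 eV.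

The step as drawn is `CCOC(=O)/[C:6](C)=[S+:2]/[O-:5].CC(=O)[C:7]#[CH:8]>>CCOC(=O)[C@:6]1(C)[S:2][O:5][CH:8]=[C:7]1C(C)=O`. The step drawn here, read from left to right, is a 1,3-dipolar cycloaddition of a sulfine (a thiocarbonyl oxide) to an alkyne. This sulfine has two forms, and this step starts from the one with the larger group on carbon across from the oxygen; its barrier and reaction energy count from that form alone.

Two bonds form, C6-C7 and O5-C8, while C6-S2 drops to a single bond and C7-C8 drops from a triple to a double bond. The drawn product carries a five-membered ring of sulfur, oxygen and three carbons. C6 bears a methyl group and the ester group, C7 bears the acetyl group, and C8 bears a hydrogen. Will the two new bonds grow at one pace, and what becomes of S2-O5?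

The saddle point shows C6-C7 at 2.45 Å and O5-C8 at 1.87 Å at the transition state. The finished ring has C6-C7 at 1.52 Å at the product end of the path and O5-C8 at 1.34 Å. By bond order is meant the Wiberg bond order in the IAO basis, by charge the IAO charge, at B3LYP-D3(BJ)/def2-SVP. How far has each new bond come, and where between reactant and product does the saddle point lie? In the optimised structure, C6-C7 stands at 23% of its change in bond order at the transition state, and O5-C8 stands at 39% of its change in bond order. On average the two forming bonds stand at 31% of their change in bond order, and the transition state is early. The remaining bonds of the reacting atoms show a C6-S2 bond order of 1.34 at the transition state, a C7-C8 bond order of 2.36 and an S2-O5 bond order of 1.10.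

How does charge shift across the forming O5-C8 bond? The oxygen end runs from O5 with a charge of -0.76 e at the reactant end of the path to O5 with a charge of -0.62 e at the transition state. The carbon end runs from C8 with a charge of -0.15 e at the reactant end of the path to C8 with a charge of -0.07 e at the transition state.

What does it cost to bend each partner into shape, and what is paid back? Unless something else is named, an energy here is an electronic energy at ωB97M-V/def2-TZVP on geometries from B3LYP-D3(BJ)/def2-SVP in the gas phase and a barrier is counted from the separated molecules. For the bending, the calculation finds that the electronic distortion energy of partner A at B3LYP-D3(BJ)/def2-SVP in the gas phase, 14.1 kcal/mol, is larger than that of partner B, 9.3 kcal/mol. Set against this cost is an electronic interaction energy of -17.3 kcal/mol between the two distorted partners at the transition state at B3LYP-D3(BJ)/def2-SVP in the gas phase.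

How high is the climb from the separated molecules? The computed answer is a barrier of 18.5 kcal/mol above the separated molecules, in electronic energy at ωB97M-V/def2-TZVP//B3LYP-D3(BJ)/def2-SVP in the gas phase. Where does the step end? Its computed balance is a -57.1 kcal/mol reaction energy between the separate, relaxed molecules of the two sides, in electronic energy at ωB97M-V/def2-TZVP//B3LYP-D3(BJ)/def2-SVP in the gas phase.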